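Start with the drawing, and read off which groups sit at the reacting atoms: `[CH2:9]=[S+:4][O-:8].C/[CH:5]=[CH:2]\c1cc(F)cc(F)c1>>C[C@@H:5]1[O:8][S:4][CH2:9][C@@H:2]1c1cc(F)cc(F)c1`. As drawn, from left to right, this step is a 1,3-dipolar cycloaddition of a sulfine (a thiocarbonyl oxide) to an alkene. What do you see on the left? The sulfine is a chain of three atoms: C9 is a methylene end doubly bonded to S4, which bears the formal positive charge, and S4 carries O8, which bears the formal negative charge. And the alkene? Its double bond joins C5 and C2, each with one hydrogen. C5 carries a methyl group. C2 carries a phenyl ring with two fluorines, both meta to the ring carbon attached to C2. As drawn, the methyl group and the phenyl ring stand cis across the double bond. What do you find on the right? One neutral molecule with a saturated five-membered ring, made of C5, O8, S4, C9 and C2 in that order. Which bonds are new? C9-C2 forms, joining the methylene end to the phenyl-bearing carbon, and O8-C5 forms, joining the oxygen to the methyl-bearing carbon. Which are gone? The double bond C2-C5 drops to a single bond, and C9-S4 drops to a single bond. In the product, C2 and C5 are both stereocentres. All energies are electronic energies in the gas phase; each reaction energy is taken between the separate, relaxed molecules of the two sides; both levels are run on one set of geometries, from B3LYP-D3(BJ)/def2-SVP. For this step the calculation gives a reaction energy of -46.5 kcal/mol at B3LYP-D3(BJ)/def2-SVP and of -38.3 kcal/mol at ωB97M-V/def2-TZVP: the reaction energy shifts by +8.2 kcal/mol. Over 512 counted steps of this class, the median shift is +8.1 kcal/mol and eight of ten fall between +6.5 kcal/mol and +9.6 kcal/mol; this step, one of those counted, lies inside that span. As to a further step of the class, add 8.1 kcal/mol to the value at B3LYP-D3(BJ)/def2-SVP, and the result estimates its reaction energy at ωB97M-V/def2-TZVP, give or take 1.6 kcal/mol, as far as that span reaches from the median; the margin tells how well the one level can stand in for the other in this class, not how accurate either is. This step by the rule: -46.5 kcal/mol plus 8.1 kcal/mol comes to -38.4 kcal/mol; the value computed at ωB97M-V/def2-TZVP is -38.3 kcal/mol, a gap of 0.1 kcal/mol, inside the margin.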